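The forecaster could see the drawn structures, the bonds that change and what was asked, but it could see no number from the calculation. The step as drawn is `c1[c:8]([O-:7])c(C(/C=C/c2c(Cl)cc(cc2)Cl)=O)oc1.[CH3:6][Br:1]>>c1coc(C(=O)/C=C/c2ccc(cc2Cl)Cl)[c:8]1[O:7][CH3:6].[Br-:1]`. The drawing shows a substitution of halide by an aryloxide. In the reactants O7 bears the formal negative charge and is bonded to C8 of a furan ring. The ring carbon next to C8 carries a ketone, which continues into an alkene and a dichlorophenyl ring. C6 is a methyl carbon bonded to Br1. O7-C6 forms and C6-Br1 breaks.

The forecaster pictured O7 attacking C6 from the rear with bromide leaving on the opposite side. It reasoned that C6 carried only hydrogens beyond Br1, so the barrier would depend mainly on the strength of the nucleophile. It reasoned that the charge on O7 would spread through the ring into the ketone. It thought the enone and the dichlorophenyl ring would draw away further charge. O7 should therefore be far less basic than a simple alkoxide or a plain phenoxide. The forecaster assumed that the attraction between the two partners would be partly given up as charge moved onto bromide. The barrier should therefore exceed that of a localised oxide and resemble that of a carboxylate. The forecaster reasoned that a weak nucleophile and a modest driving force would make the transition state fairly balanced. It expected C6-Br1 to be stretched there and O7-C6 to stay well above its final length.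

The source of both energies and geometries is a neural network potential named OrbMol v2. Barriers count from the complex of the two partners, as gas-phase free energy (low modes treated after Grimme, at 298 K and 1 atm), unless said otherwise. The calculation yields a barrier of 17.5 kcal/mol, and the blind forecast of 18.0 kcal/mol for the barrier came out 0.5 kcal/mol too high. A single initial conformer underlies the barrier.

GFN2-xTB yielded the Wiberg bond orders and the charges. The saddle point carries a bond order of 0.34 for O7-C6 at the saddle, a bond order of 0.55 for C6-Br1 and a bond order of 1.38 for C8-O7. On the charges, the substrate has given up charge at the saddle point, and the bromomethane has taken up charge at the saddle point.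

The reactant structure has a C6-Br1 distance of 1.97 Å in the path's first minimum. The computed saddle point has a C6-Br1 distance of 2.43 Å in the transition state, and the forecast of 2.38 Å for C6-Br1 lay 0.05 Å too short. The product structure has an O7-C6 separation of 1.44 Å in the path's last minimum. Its counterpart at the saddle point is O7-C6 measuring 1.98 Å in the transition structure. The guess of 1.97 Å for O7-C6 turned out 0.01 Å too short. The potential approximates ωB97M-V with def2-TZVPD.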